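`CC(=O)[C:8]#[N+:2][O-:5].C[Se][CH:3]=[CH2:9]`

Start with the bonds, and keep the atom labels in view. Two bonds form: C8-C3 is a new bond between the two molecules, and O5-C9 is the other new bond. The partners are `CC(=O)[C:8]#[N+:2][O-:5]`, which carries an acetyl group on C8 and a formal negative charge on O5, and `C[Se][CH:3]=[CH2:9]`, whose methylselanyl group stands on C3. What else changes in the drawing? The triple bond C8-N2 drops to a double bond, and the double bond C3-C9 drops to a single bond. The product is `C[Se][C@@H:3]1[C:8](C(C)=O)=[N:2][O:5][CH2:9]1`, a ring of five atoms as drawn. At the saddle point the reacting atoms likewise form a ring of five atoms.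

Now you need energies, and an energy always belongs to some level. Here is the convention: what follows is electronic energy at B3LYP-D3(BJ)/def2-SVP in the gas phase wherever nothing else is named, with each barrier counted from the separated molecules. The saddle point and the minima on both sides were optimised at that level, and every other level is a single point on those geometries.

How high is the climb at the geometry's own level? The answer is a barrier in electronic energy above the separated molecules at B3LYP-D3(BJ)/def2-SVP in the gas phase that comes to 7.0 kcal/mol. And what lies on the product side? There you find a -47.4 kcal/mol reaction energy in electronic energy between the separate, relaxed molecules of the two sides at B3LYP-D3(BJ)/def2-SVP in the gas phase.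

What does the same name without its dispersion term give? You get a barrier in electronic energy above the separated molecules at B3LYP/def2-SVP//B3LYP-D3(BJ)/def2-SVP in the gas phase that comes to 14.5 kcal/mol. As for the shift, in electronic energy in the gas phase, the change from B3LYP-D3(BJ)/def2-SVP to B3LYP/def2-SVP//B3LYP-D3(BJ)/def2-SVP raises the barrier, counted from the separated molecules, by 7.5 kcal/mol.

Next, keep the first name and change the basis set. On the same geometries you obtain a barrier in electronic energy above the separated molecules at B3LYP-D3(BJ)/def2-TZVP//B3LYP-D3(BJ)/def2-SVP in the gas phase that comes to 9.6 kcal/mol. Set beside the starting value, in electronic energy in the gas phase, the change from B3LYP-D3(BJ)/def2-SVP to B3LYP-D3(BJ)/def2-TZVP//B3LYP-D3(BJ)/def2-SVP raises the barrier, counted from the separated molecules, by 2.6 kcal/mol.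

Which names share that second basis set? One of them returns a barrier in electronic energy above the separated molecules at PBE0-D3(BJ)/def2-TZVP//B3LYP-D3(BJ)/def2-SVP in the gas phase that comes to 9.8 kcal/mol. The other returns a barrier in electronic energy above the separated molecules at ωB97X-D/def2-TZVP//B3LYP-D3(BJ)/def2-SVP in the gas phase that comes to 14.6 kcal/mol. For this last one, in electronic energy in the gas phase, the change from B3LYP-D3(BJ)/def2-SVP to ωB97X-D/def2-TZVP//B3LYP-D3(BJ)/def2-SVP raises the barrier, counted from the separated molecules, by 7.7 kcal/mol.

One level remains, with a basis set of its own. It comes out with a barrier in electronic energy above the separated molecules at M06-2X/6-31G(d)//B3LYP-D3(BJ)/def2-SVP in the gas phase that comes to 10.9 kcal/mol. Its product side shows a -58.0 kcal/mol reaction energy in electronic energy between the separate, relaxed molecules of the two sides at M06-2X/6-31G(d)//B3LYP-D3(BJ)/def2-SVP in the gas phase. To close the round, in electronic energy in the gas phase, the change from B3LYP-D3(BJ)/def2-SVP to M06-2X/6-31G(d)//B3LYP-D3(BJ)/def2-SVP raises the barrier, counted from the separated molecules, by 4.0 kcal/mol.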